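`CC[S-:8].CC(C)[S@+:6](C)[CH3:5]`

Two bonds are at stake: S8-C5 forms and C5-S6 breaks. S8 is the negatively charged sulfur of the thiolate `CC[S-:8]`. C5 is one of the two methyl groups on the positively charged sulfur S6 of the sulfonium salt `CC(C)[S@+:6](C)[CH3:5]`, which also carries an isopropyl group. The methyl carbon is handed from one sulfur to the other, and both charges are gone in the products: `CC[S:8][CH3:5]`, the thioether that now holds the methyl group, and `CC(C)[S:6]C`, the neutral sulfide that is left. Written out whole, the step is `CC[S-:8].CC(C)[S@+:6](C)[CH3:5]>>CC[S:8][CH3:5].CC(C)[S:6]C`.

For somebody who wants to run a methyl transfer like this, a few plain questions come up. How high is the hill? Where on the way from one sulfur to the other does the top lie? How much of each sulfur-carbon bond is present at the top? And does the transfer go through in one sweep, or is there a resting place on the way?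

Some conventions have to be fixed, or the numbers mean nothing. For the energies, barriers are counted from the complex of the two partners; the geometries were optimised in that medium too; unless something else is named they are given in electronic energy, in a conductor-like polarizable continuum model of acetonitrile, at B3LYP-D3(BJ)/ma-def2-SVP (with p functions on hydrogen). For the bonds, bond orders are Wiberg bond orders in the IAO basis.

The shape of the route comes first, and here the path has a single stage. That leaves one top to find, and the transition state comes at 40% of the stretch of the path in which the bonds change.

At that place the thing to look at is the methyl carbon between its two sulfur neighbours: how long each contact is and how much bond each one carries. In the computed path, at 40% of the stretch of the path in which the bonds change the electronic energy at B3LYP-D3(BJ)/ma-def2-SVP (with p functions on hydrogen) in a conductor-like polarizable continuum model of acetonitrile is 15.2 kcal/mol above the complex of the two partners, with S8-C5 at 2.57 Å (bond order 0.40), C5-S6 at 2.23 Å (0.54). As a verdict on its place, judged by how far the bond changes have come, the transition state is central.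

How do the two bonds share the change along the way? The calculation marks the midpoint of each. For the new bond, S8-C5 reaches half of its change at 49% of the stretch of the path in which the bonds change. For the old one, C5-S6 reaches half of its change at 44% of that stretch.

Now move on to the product end of the stretch. What to check there is whether the methyl group sits on its new sulfur at a length that looks like a thioether bond, what remains of the contact to the old sulfur, and where the energy stands against the starting complex. Close to the end, at 95% of the stretch of the path in which the bonds change the electronic energy at B3LYP-D3(BJ)/ma-def2-SVP (with p functions on hydrogen) in a conductor-like polarizable continuum model of acetonitrile is 10.9 kcal/mol below the complex of the two partners, with S8-C5 at 2.00 Å (bond order 0.94), C5-S6 at 2.78 Å (0.05).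

That leaves the height of the hill as a number to plan with. The path's own method yields a barrier of 15.2 kcal/mol in electronic energy above the complex of the two partners at B3LYP-D3(BJ)/ma-def2-SVP (with p functions on hydrogen) in a conductor-like polarizable continuum model of acetonitrile. A second energy evaluation on the same geometries comes out as a barrier of 20.7 kcal/mol in electronic energy above the complex of the two partners at ωB97M-V/def2-TZVP//B3LYP-D3(BJ)/ma-def2-SVP (with p functions on hydrogen) in a conductor-like polarizable continuum model of acetonitrile.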